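How far does the barrier of the step `[CH2:7]=[CH:1][CH:3]=[CH2:2].CC(=O)[C:5]#[C:8]c1ccccc1>>CC(=O)[C:5]1=[C:8](c2ccccc2)[CH2:2][CH:3]=[CH:1][CH2:7]1` differ from one level of theory to the next?

The reacting atoms at the saddle point form a ring of six atoms: C7, C1, C3, C2, C8 and C5. Read off the drawing, two bonds form, C7-C5 and C2-C8, and they join the methylene ends of the diene to the two alkyne carbons. C5 carries the acetyl group and C8 the phenyl ring. C1-C3 rises to a double bond, while C7-C1 and C3-C2 each drop to a single bond. C5-C8 is drawn as a triple bond on the left and as a double bond on the right. As drawn, from left to right, this step is a Diels-Alder reaction with an alkyne as the dienophile. Turning an acyl group about its bond to the alkyne carbon can give more than one saddle point, and only one of them is given here, so its barrier is not shown to be the lowest; in a check of twelve reactions of ester and ketone alkynes (b3lyp-d3bj with def2-svp, three starts each, one group turned) two or three were found, the next about as high as the lowest on ten.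

What stays open is this. How high does this one saddle point stand above the separated molecules, and how much does that number depend on the level? What reaction energy belongs to the step at each level?

The saddle point and the minima on both sides were optimised at B3LYP-D3(BJ)/def2-SVP, and each other level is a single point on those geometries. The level is B3LYP-D3(BJ)/def2-SVP in the gas phase, the energies are given in electronic energy and a barrier is counted from the separated molecules, unless something else is named.

The shifts come ahead of the barriers, and the levels go in the order of their names: the one whose name opens as the geometry's level does, then the other. Taking the first of these, the calculation finds that in electronic energy in the gas phase, the change from B3LYP-D3(BJ)/def2-SVP to B3LYP/6-31G(d)//B3LYP-D3(BJ)/def2-SVP raises the barrier, counted from the separated molecules, by 9.6 kcal/mol. For the remaining level, the computed numbers show that in electronic energy in the gas phase, the change from B3LYP-D3(BJ)/def2-SVP to M06-2X/def2-TZVP//B3LYP-D3(BJ)/def2-SVP raises the barrier, counted from the separated molecules, by 5.0 kcal/mol.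

With both shifts in hand, how high is the saddle point itself? In the calculation, the barrier in electronic energy above the separated molecules in the gas phase, always with the saddle point and the minima on both sides as optimised at B3LYP-D3(BJ)/def2-SVP, comes to 15.0 kcal/mol at B3LYP-D3(BJ)/def2-SVP, 24.6 kcal/mol at B3LYP/6-31G(d) and 20.0 kcal/mol at M06-2X/def2-TZVP.

Now the two sides of the step. The calculation gives a reaction energy that comes to -61.6 kcal/mol in electronic energy between the separate, relaxed molecules of the two sides at B3LYP-D3(BJ)/def2-SVP in the gas phase. Taken in the same order of levels, the single points give a reaction energy that comes to -49.7 kcal/mol in electronic energy between the separate, relaxed molecules of the two sides at B3LYP/6-31G(d)//B3LYP-D3(BJ)/def2-SVP in the gas phase and a reaction energy that comes to -58.1 kcal/mol in electronic energy between the separate, relaxed molecules of the two sides at M06-2X/def2-TZVP//B3LYP-D3(BJ)/def2-SVP in the gas phase.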